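`C[C:9]#[N+:7][O-:4].C/[CH:1]=[N:6]/c1ccc(Cl)cc1`

I start with the ring: C9, N7, O4, C1 and N6, five atoms in one loop. The step as drawn is `C[C:9]#[N+:7][O-:4].C/[CH:1]=[N:6]/c1ccc(Cl)cc1>>C[C:9]1=[N:7][O:4][C@H:1](C)[N:6]1c1ccc(Cl)cc1`. The step drawn here, read from left to right, is a 1,3-dipolar cycloaddition of a nitrile oxide to an imine. Partner A is `C[C:9]#[N+:7][O-:4]`, which bears O4, N7 and C9, and partner B is `C/[CH:1]=[N:6]/c1ccc(Cl)cc1`, which bears C1 and N6.

I read the ends of the loop one at a time. C9 carries a methyl group and sits on a triple bond to N7. O4 hangs on N7. It bears the formal negative charge, and N7 bears the positive one. C1 carries a methyl group and a hydrogen. N6 carries the chlorinated benzene ring. Two bonds form: C9-N6 and O4-C1. The N6-C1 double bond drops to a single bond. C9-N7 goes from triple to double.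

Now the saddle point. How long are the two new bonds there? The optimised structure has lengths of 2.02 Å for C9-N6 and 2.32 Å for O4-C1 at the transition state. The finished ring has C9-N6 measuring 1.39 Å at the product end of the path and O4-C1 measuring 1.42 Å.

I fix my terms for the next question: by bond order is meant the Wiberg bond order in the IAO basis, by charge the IAO charge, at B3LYP-D3(BJ)/def2-SVP. How far has each new bond come? C9-N6 has covered 31% of the way to its product bond order at the transition state, and O4-C1 has covered 21% of the way to its product bond order. The bond order of C9-N6 at the transition state, 0.34, is larger than that of O4-C1, 0.21. The other three ring bonds stand at C9-N7 with a bond order of 2.10 at the transition state, N6-C1 with a bond order of 1.62 and N7-O4 with a bond order of 1.32. Where does this point lie between the two ends of the path? The saddle point is early.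

Which partner gives electrons? Partner B has given up 0.06 e of charge at the transition state, and partner A has taken up 0.06 e of charge at the transition state.

Energies come next, and I settle the convention. Barriers are counted from the separated molecules; unless something else is named they are given in enthalpy, in the gas phase, at ωB97M-V/def2-TZVP//B3LYP-D3(BJ)/def2-SVP. What does it cost to bend each partner into shape? The electronic distortion energy of partner A at B3LYP-D3(BJ)/def2-SVP in the gas phase, 23.3 kcal/mol, is larger than that of partner B, 2.4 kcal/mol. Against that cost stands an electronic interaction energy of -20.2 kcal/mol between the two distorted partners at the transition state at B3LYP-D3(BJ)/def2-SVP in the gas phase.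

How high is the climb? I arrive at a barrier in enthalpy above the separated molecules at ωB97M-V/def2-TZVP//B3LYP-D3(BJ)/def2-SVP in the gas phase that comes to 9.2 kcal/mol.

Where does the step end? The calculation lands on a reaction energy of -40.8 kcal/mol in enthalpy between the separate, relaxed molecules of the two sides at ωB97M-V/def2-TZVP//B3LYP-D3(BJ)/def2-SVP in the gas phase.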